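Student: What number do I quote as the barrier of this step?

Tutor: Take the drawing, `C[C:9]([CH3:10])=[C:3](C)[CH-:2][N+:8]#[C:5]c1ccccc1>>C[C:9](=[CH2:10])/[C:3](C)=[CH:2]\[N:8]=[CH:5]\c1ccccc1`, and read it atom by atom. In the reactant, C5 carries the phenyl ring and is triple-bonded to N8, which bears the positive charge. C2, bonded to N8, bears the negative charge and one hydrogen. C2 is bonded to C3, which holds a methyl group and is double-bonded to C9. C9 holds two methyl groups, and one of them is C10, the carbon that carries H10.

Now compare the two sides. H10 starts on C10 and ends on C5, so the H10-C10 bond breaks and the H10-C5 bond forms. C10-C9 rises to a double bond, C3-C2 rises to a double bond, C9-C3 drops to a single bond, and C5-N8 drops to a double bond.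

The step drawn here, read from left to right, is a [1,6] shift of hydrogen from a methyl group, cis to the dipole on the far carbon of the vinyl group, to the nitrile carbon of a C-vinyl nitrile ylide, giving a 2-azatriene.

How high is the climb to the saddle point? What happens to that figure when the kind of energy, the level or the medium changes? And where does the step end?

Unless something else is named, barriers are counted from the reactant at its lowest located minimum and given in electronic energy, in the gas phase, at ωB97M-V/def2-TZVP//B3LYP-D3(BJ)/def2-SVP. On that footing the step has a 14.6 kcal/mol barrier at ωB97M-V/def2-TZVP//B3LYP-D3(BJ)/def2-SVP in the gas phase, in electronic energy, above the reactant at its lowest located minimum.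

Go through the kinds of energy in turn. With zero-point energy included, the step shows a 12.3 kcal/mol barrier at ωB97M-V/def2-TZVP//B3LYP-D3(BJ)/def2-SVP in the gas phase, in electronic energy with zero-point energy, above the reactant at its lowest located minimum.

The enthalpy of activation is the enthalpy difference between the saddle point and the reactant, which counts zero-point and thermal energy on top of the electronic energy.

For this step the calculation has an 11.3 kcal/mol barrier at ωB97M-V/def2-TZVP//B3LYP-D3(BJ)/def2-SVP in the gas phase, in enthalpy, above the reactant at its lowest located minimum. The free energy comes next, as a 14.8 kcal/mol barrier at ωB97M-V/def2-TZVP//B3LYP-D3(BJ)/def2-SVP in the gas phase, in free energy (harmonic, 1 atm), above the reactant at its lowest located minimum. A separate treatment of the low modes brings a 13.8 kcal/mol barrier at ωB97M-V/def2-TZVP//B3LYP-D3(BJ)/def2-SVP in the gas phase, in free energy (low modes after Grimme, 1 atm), above the reactant at its lowest located minimum. The standard state is the remaining choice: the harmonic treatment has a 14.8 kcal/mol barrier at ωB97M-V/def2-TZVP//B3LYP-D3(BJ)/def2-SVP in the gas phase, in free energy (harmonic, 1 M), above the reactant at its lowest located minimum, and the low-mode treatment has a 13.8 kcal/mol barrier at ωB97M-V/def2-TZVP//B3LYP-D3(BJ)/def2-SVP in the gas phase, in free energy (low modes after Grimme, 1 M), above the reactant at its lowest located minimum.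

Now keep the geometries and change the level. One set of structures, the saddle point and the minima on both sides as optimised at B3LYP-D3(BJ)/def2-SVP, gives a barrier in electronic energy above the reactant at its lowest located minimum in the gas phase of 11.5 kcal/mol at B3LYP-D3(BJ)/def2-SVP, 14.0 kcal/mol at M06-2X/6-31G(d), 15.6 kcal/mol at M06-2X/def2-TZVP, 12.3 kcal/mol at ωB97X-D/def2-SVP and 14.6 kcal/mol at ωB97M-V/def2-TZVP.

Each of these levels can also stand against the level of the geometry. Set against B3LYP-D3(BJ)/def2-SVP, M06-2X/6-31G(d)//B3LYP-D3(BJ)/def2-SVP raises the barrier, counted from the reactant at its lowest located minimum, by 2.5 kcal/mol; both barriers are in electronic energy in the gas phase. Likewise, set against B3LYP-D3(BJ)/def2-SVP, M06-2X/def2-TZVP//B3LYP-D3(BJ)/def2-SVP raises the barrier, counted from the reactant at its lowest located minimum, by 4.1 kcal/mol; both barriers are in electronic energy in the gas phase. And set against B3LYP-D3(BJ)/def2-SVP, ωB97X-D/def2-SVP//B3LYP-D3(BJ)/def2-SVP moves the barrier, counted from the reactant at its lowest located minimum, by 0.8 kcal/mol: the two values count as about the same; both barriers are in electronic energy in the gas phase.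

The medium comes at the end. Going from the gas phase to a conductor-like polarizable continuum model of acetonitrile at B3LYP-D3(BJ)/def2-SVP, in electronic energy, raises the barrier, counted from the reactant at its lowest located minimum, by 1.2 kcal/mol. Then, going from the gas phase to the SMD (solvation model based on density) continuum model of acetonitrile at B3LYP-D3(BJ)/def2-SVP, in electronic energy, raises the barrier, counted from the reactant at its lowest located minimum, by 1.9 kcal/mol. In the same way, going from the gas phase to a conductor-like polarizable continuum model of toluene at B3LYP-D3(BJ)/def2-SVP, in electronic energy, moves the barrier, counted from the reactant at its lowest located minimum, by 0.6 kcal/mol: the two values count as about the same. And going from the gas phase to the SMD (solvation model based on density) continuum model of toluene at B3LYP-D3(BJ)/def2-SVP, in electronic energy, raises the barrier, counted from the reactant at its lowest located minimum, by 1.2 kcal/mol.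

Where does the step lead?

The step has a -26.9 kcal/mol reaction energy at ωB97M-V/def2-TZVP//B3LYP-D3(BJ)/def2-SVP in the gas phase, in electronic energy, between the minima at the two ends of the path.

It also has a -21.9 kcal/mol reaction energy at B3LYP-D3(BJ)/def2-SVP in the gas phase, in electronic energy, between the minima at the two ends of the path.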